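Which bonds change in the reaction `N#Cc1cccc([CH2:1][OH:4])c1.C[C:3](C(F)(F)F)=[O:6]>>N#Cc1cccc([CH:1]=[O:4])c1.C[C@H:3](C(F)(F)F)[OH:6]`, what sits at the reacting atoms, and what does its barrier come to?

As drawn, from left to right, this step is an uncatalysed transfer of two hydrogens from an alcohol to a carbonyl group.

In the alcohol `N#Cc1cccc([CH2:1][OH:4])c1`, C1 is a benzylic carbon: it bears O4, H1, a further hydrogen and a carbon of the benzene ring. O4 bears H4. The six-membered ring also carries a cyano group, and one ring carbon stands between the carbon with the cyano group and the carbon with the alcohol side chain, a meta relation. In the ketone `C[C:3](=[O:6])C(F)(F)F`, C3 bears a methyl group and a trifluoromethyl group and is joined to O6 by a double bond. C3 has no hydrogen of its own, and O6 is bonded to C3 alone. The three fluorines stand on the carbon next to C3.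

Two bonds form and two break. H1 is the hydrogen on carbon: H1-C1 breaks and H1-C3 forms. H4 is the hydrogen on oxygen: O4-H4 breaks and H4-O6 forms. In the same step, C1-O4 rises to a double bond and C3-O6 drops to a single bond. Each molecule thus takes part through one carbon and one oxygen: C1 and O4 in the alcohol, C3 and O6 in the ketone. The further hydrogen on C1, the benzene ring, the cyano group, the methyl group and the trifluoromethyl group keep all their bonds.

What is new stands at these four atoms. In the aldehyde `N#Cc1cccc([CH:1]=[O:4])c1`, C1 now bears one hydrogen and the ring carbon, with O4 doubly bonded to it. In the alcohol `C[C@@H:3]([OH:6])C(F)(F)F`, C3 now bears the former H1 and the hydroxyl oxygen O6, which carries the former H4, beside its methyl and trifluoromethyl groups; these four different groups make C3 a stereocentre, drawn in one configuration.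

B3LYP-D3(BJ)/def2-SVP for energies, geometries and harmonic frequencies alike, ideal gases at 298.15 K and 1 atm each; in this class two molecules meet at the saddle point, and barriers count from the separated molecules.

The Gibbs free energy of activation is the electronic barrier plus the changes in zero-point energy and thermal enthalpy, plus the entropy term, which is minus the temperature times the change in entropy.

A correction of +9.9 kcal/mol leads from 15.1 kcal/mol in electronic energy to 25.0 kcal/mol in free energy.

The entropy term alone comes to +13.6 kcal/mol: at the saddle point two molecules move as one unit, and free motion has turned into vibration.

91 reactions of the class are counted: their median correction is +9.7 kcal/mol, and four of five run from +8.9 kcal/mol to +10.4 kcal/mol; here it lies inside that range.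

Among these reactions a correction of +9.7 kcal/mol brought the electronic barrier to the one in free energy, within a margin of 0.8 kcal/mol, in at least four cases in five.

This reaction's own sum, 24.8 kcal/mol, misses the computed 25.0 kcal/mol by 0.2 kcal/mol: inside the margin. On the same geometries the more reliable ωB97M-V/def2-TZVP gives this step an electronic barrier of 24.9 kcal/mol.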